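Which groups sit on the reacting atoms of `CC(C)(C)[C:1](=O)[O:4]/[CH:8]=[CH:7]\[CH:2]=[N:5]\C>>CC(C)(C)[C:1](=O)[N:5](C)/[CH:2]=[CH:7]\[CH:8]=[O:4]`?

As drawn, from left to right, this step is a 1,5-shift of an acyl group from oxygen to nitrogen.

The reactant is an enol ester. Its carbonyl carbon C1 carries a tert-butyl group and is bonded to O4. O4 stands on C8, and C8, C7 and C2 make a chain of three carbons with one hydrogen each. C7-C8 is drawn as a double bond, with O4 and C2 cis on it. C2 is doubly bonded to N5, an imine nitrogen that bears a methyl group.

Which bonds change between these atoms? N5-C1 forms and O4-C1 breaks. C2-C7 rises to a double bond and C7-C8 drops to a single bond. N5-C2 drops to a single bond and C8-O4 rises to a double bond.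

What is the product? It is an amide: N5 carries C1, the methyl group and C2. C8 is now an aldehyde carbon, and N5 and C8 stand cis on C2-C7.

The structures are the gas-phase ones throughout, and a solvent model is laid on them in single-point calculations; each barrier stands above the reactant at its lowest located minimum; the barriers told here are electronic energies, all at B3LYP-D3(BJ)/def2-SVP.

For this step the calculation gives a barrier of 12.2 kcal/mol in the gas phase and of 10.8 kcal/mol in a conductor-like polarizable continuum model of acetonitrile, a shift of -1.4 kcal/mol with the change of medium.

In the class as counted, 155 steps, the median shift of the barrier is -1.8 kcal/mol; eight of ten lie between -2.9 kcal/mol and -0.5 kcal/mol; this step belongs to those counted and lies within that span.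

If a further step of this class is in question, the class's rule gives that step's barrier in the conductor-like model of acetonitrile as the one in the gas phase less 1.8 kcal/mol, plus or minus 1.3 kcal/mol, the span's greatest distance from the median; what the margin covers is the shift's spread among the counted steps, not a model's error; more than half of the median shift is margin here (1.3 kcal/mol of 1.8 kcal/mol): the direction carries to a further step, the size much less so.

With this step's own numbers the rule reads 12.2 kcal/mol less 1.8 kcal/mol, or 10.4 kcal/mol; in the conductor-like model of acetonitrile the calculation finds 10.8 kcal/mol; the gap, 0.4 kcal/mol, lies inside the margin; without the 1.8 kcal/mol of the rule the gap is 1.4 kcal/mol.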